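`[CH:2]#[N+:1][S-:3].C[CH:7]=[CH2:4]>>C[C@@H:7]1[S:3][N:1]=[CH:2][CH2:4]1`

`[CH:2]#[N+:1][S-:3].CO[CH:7]=[CH2:4]>>CO[C@H:7]1[S:3][N:1]=[CH:2][CH2:4]1`

Each of the two reactions drawn here, read from left to right, is a 1,3-dipolar cycloaddition of a nitrile sulfide to an alkene.

What stays the same in both reactions is the nitrile sulfide and the pair of bonds by which it joins the alkene. The nitrile sulfide is a chain of three atoms, C2, N1 and S3, with one hydrogen on C2, a formal positive charge on N1 and a formal negative charge on S3. Each alkene has a methylene end, C4, double-bonded to C7. Two bonds form, C2-C4 and S3-C7, and none is drawn as breaking: C4-C7 drops to a single bond, and C2-N1 drops to a double bond. The one group that is changed stands on C7: a methyl group in the methyl member, and a methoxy group, attached through its oxygen, in the methoxy member. It therefore sits directly on an atom that gains a bond. Each product is a five-membered ring of one sulfur, one nitrogen and three carbons. In that ring, C7 is a stereocentre bearing the changed group and one hydrogen, and C4 is a methylene.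

Every barrier below is computed at B3LYP-D3(BJ)/def2-SVP in the gas phase; the geometries come from B3LYP-D3(BJ)/def2-SVP for both kinds of energy, the harmonic frequencies from the same level; a barrier means, for both members, the height above the separated molecules; two barriers that lie 1.0 kcal/mol or less apart count as too close to call; a free energy here means 298.15 K and an ideal gas at 1 atm for every molecule; from two separated molecules a barrier in free energy also counts the free motion that is lost when the two move as one at the saddle point, which the electronic energy leaves out.

The methyl member comes to a barrier of 4.4 kcal/mol in electronic energy, the methoxy member to one of 2.6 kcal/mol; the gap is 1.8 kcal/mol, and the lower barrier is the methoxy member's.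

The barriers in free energy are 15.9 kcal/mol for the methyl member and 13.7 kcal/mol for the methoxy member; the gap is 2.2 kcal/mol, and the lower barrier is the methoxy member's.

The methyl member's barrier moves by +11.5 kcal/mol from electronic energy to free energy, the methoxy member's by +11.1 kcal/mol; with its sign, as the methoxy member's barrier less the methyl member's, the gap reads -1.8 kcal/mol and then -2.2 kcal/mol: a move of 0.4 kcal/mol.

Across 522 counted pairs of 364 reactions in this class, a single barrier moves by a median of 13.0 kcal/mol, the gap of a pair by a median of 0.5 kcal/mol, signs left aside; eight of ten gaps keep within 1.0 kcal/mol; the order that is called in electronic energy, in 284 pairs, stands in free energy in 229, is turned round in 1 and is too close to call in 54; the count holds this pair too.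

As for a further pair of this class, the gap in electronic energy stands for the gap in free energy, give or take 1.0 kcal/mol in eight cases of ten; against a gap's 0.5 kcal/mol, a barrier's own median move is 13.0 kcal/mol: twice as much or more; the 1.0 kcal/mol comes from the spread of the gaps' moves and holds nothing of the error of the harmonic treatment.

Worked on this pair: a move of 0.4 kcal/mol, within the 1.0 kcal/mol that eight of ten keep; and the order stands: the lower barrier is the methoxy member's in electronic energy and in free energy.

How often such an estimate holds was counted on some computed cases of the class; for further cases it may hold less often.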